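What do the drawn structures show? In `Cl/[CH:9]=[CH:6]/[O:1][CH2:5][CH:4]=[CH2:2]` an ether oxygen, O1, joins two unsaturated arms. On one side stands C6, doubly bonded to C9, and C9 carries the chlorine. On the other side stands the methylene C5, then C4, then the terminal methylene C2. In `Cl[C@@H:9]([CH2:2][CH:4]=[CH2:5])[CH:6]=[O:1]` the chlorine still sits on C9, and C6 has become the carbon of an aldehyde group.

Which bonds must change? C9-C2 forms and O1-C5 breaks. C6-O1 rises to a double bond, and so does C5-C4. C9-C6 drops to a single bond, and C4-C2 does likewise. At the transition state the reacting atoms form a ring of six atoms, in the boat shape.

What would one expect for the reaction energy? The forecaster reasoned that the new carbonyl group should make the step release energy. It thought that the chlorine gives up its conjugation with the enol ether, and it judged that the chlorinated aldehyde would gain nothing special in return. The release was therefore expected to be somewhat less than for the parent without chlorine.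

What would one expect for the climb? The forecaster reasoned that the boat should cost extra over the chair through eclipsing of the two three-atom fragments. It thought that the chlorine on C9 would take a small amount off again.

In what terms are the energies quoted? For everything below, the level is ωB97M-V/def2-TZVP//B3LYP-D3(BJ)/def2-SVP in the gas phase and the energies are given in electronic energy, unless something else is named; a barrier is counted from the reactant at its lowest located minimum.

How high is the saddle point from that zero? The computed answer is a barrier of 35.9 kcal/mol in electronic energy above the reactant at its lowest located minimum at ωB97M-V/def2-TZVP//B3LYP-D3(BJ)/def2-SVP in the gas phase. On the height of the climb, the blind forecast of 33.0 kcal/mol for the barrier in electronic energy above the reactant at its lowest located minimum at ωB97M-V/def2-TZVP//B3LYP-D3(BJ)/def2-SVP in the gas phase came out 2.9 kcal/mol too low.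

Where does the product side lie? The two relaxed molecules are separated by a reaction energy in electronic energy between the separate, relaxed molecules of the two sides at ωB97M-V/def2-TZVP//B3LYP-D3(BJ)/def2-SVP in the gas phase that comes to -18.5 kcal/mol. The blind forecast of -15.0 kcal/mol for the reaction energy in electronic energy between the separate, relaxed molecules of the two sides at ωB97M-V/def2-TZVP//B3LYP-D3(BJ)/def2-SVP in the gas phase came out 3.5 kcal/mol too high.

What does another starting point give? Followed back from the saddle point, the path ends in a minimum of its own, and from there the calculation finds a barrier of 35.3 kcal/mol in electronic energy above the minimum at the reactant end of the path at ωB97M-V/def2-TZVP//B3LYP-D3(BJ)/def2-SVP in the gas phase.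

What do other levels give for the same structures? Side by side, on the geometries optimised at B3LYP-D3(BJ)/def2-SVP, the saddle point's and those of the minima on both sides, the barrier in electronic energy above the reactant at its lowest located minimum in the gas phase comes to 29.6 kcal/mol at B3LYP-D3(BJ)/def2-SVP, 30.7 kcal/mol at B3LYP/6-31G(d), 27.8 kcal/mol at B3LYP-D3(BJ)/6-31G(d), 37.2 kcal/mol at ωB97X-D/def2-SVP and 35.9 kcal/mol at ωB97M-V/def2-TZVP. The shifts are counted against the level of the geometries: set against B3LYP-D3(BJ)/def2-SVP, B3LYP/6-31G(d)//B3LYP-D3(BJ)/def2-SVP raises the barrier, counted from the reactant at its lowest located minimum, by 1.2 kcal/mol, both in electronic energy in the gas phase. With the dispersion term kept, set against B3LYP-D3(BJ)/def2-SVP, B3LYP-D3(BJ)/6-31G(d)//B3LYP-D3(BJ)/def2-SVP lowers the barrier, counted from the reactant at its lowest located minimum, by 1.8 kcal/mol, both in electronic energy in the gas phase. For the remaining functional, set against B3LYP-D3(BJ)/def2-SVP, ωB97X-D/def2-SVP//B3LYP-D3(BJ)/def2-SVP raises the barrier, counted from the reactant at its lowest located minimum, by 7.7 kcal/mol, both in electronic energy in the gas phase.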